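`C[C:8]#[C:1]C.Fc1c(F)c(F)c([S:5][OH:3])c(F)c1F>>C/[CH:8]=[C:1](\C)[S@:5](c1c(F)c(F)c(F)c(F)c1F)=[O:3]`

`C[C:8]#[C:1]C.COc1ccc([S:5][OH:3])cc1>>COc1ccc([S@@:5](/[C:1](C)=[CH:8]/C)=[O:3])cc1`

The two reactions drawn here belong to one class: read from left to right, each is a syn addition of a sulfenic acid to an alkyne over five centres, giving the vinyl sulfoxide.

The single change between the two structures is the group on S5. The reaction drawn first is the pentafluorophenyl member, where S5 carries a six-membered ring with fluorine on each of the five ring carbons that are free of sulfur. The reaction drawn second is the 4-methoxyphenyl member, where S5 carries a six-membered ring with a methoxy group on the ring carbon opposite the one bonded to sulfur. Each ring is bonded straight to S5, and S5 is an atom that gains a bond in the reaction. The ring itself makes and breaks nothing as drawn.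

Both members use the same alkyne, a straight chain of four carbons with the triple bond between C1 and C8 and a methyl group on each of those two carbons. The other partner in each case is a sulfenic acid: S5 holds the ring and O3, and O3 holds H3. The bond changes are the same in both members. The O3-H3 bond breaks, the C8-H3 bond forms, and the C1-S5 bond forms. The triple bond between C1 and C8 is drawn as a double bond in the product. O3 stays on S5 as the sulfoxide oxygen, and the O3-S5 bond goes from single to double as drawn. Each product is a vinyl sulfoxide: S5 holds O3, its ring and C1, while C1 holds a methyl group and C8 holds a methyl group and the former H3.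

Either member's barrier starts from the separated molecules; which barrier is the lower is said only for gaps over 1.0 kcal/mol; electronic energy and the gas phase apply to every barrier here; the energies at both levels rest on the geometries optimised at B3LYP-D3(BJ)/def2-SVP.

The pentafluorophenyl member's barrier stands at 12.9 kcal/mol and the 4-methoxyphenyl member's at 9.5 kcal/mol at B3LYP-D3(BJ)/def2-SVP; the gap is 3.4 kcal/mol, and the lower barrier is the 4-methoxyphenyl member's.

At ωB97M-V/def2-TZVP one finds a barrier of 19.2 kcal/mol for the pentafluorophenyl member and of 15.6 kcal/mol for the 4-methoxyphenyl member, a gap of 3.6 kcal/mol with the 4-methoxyphenyl member as the lower.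

Between B3LYP-D3(BJ)/def2-SVP and ωB97M-V/def2-TZVP the two barriers move by +6.3 kcal/mol (the pentafluorophenyl member) and +6.1 kcal/mol (the 4-methoxyphenyl member); the 4-methoxyphenyl member's barrier less the pentafluorophenyl member's makes a gap of -3.4 kcal/mol before the change and of -3.6 kcal/mol after, a move of 0.2 kcal/mol.

With 212 pairs of 169 reactions of this class counted, a barrier's move has a median size of 6.2 kcal/mol, a gap's move one of 0.3 kcal/mol, and eight of ten gaps move by no more than 0.6 kcal/mol; of the 99 pairs whose gap is called at B3LYP-D3(BJ)/def2-SVP, the order at ωB97M-V/def2-TZVP is the same in 91, the reverse in none and too close to call in 8; this pair is one of those counted.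

With a further pair of the class in view, take the gap at B3LYP-D3(BJ)/def2-SVP as the estimate of the gap at ωB97M-V/def2-TZVP, usually to within 0.6 kcal/mol; a single barrier is another matter: its median move, 6.2 kcal/mol, is at least twice the gap's, 0.3 kcal/mol; none of these numbers says how accurate either level is.

This pair's own move of the gap, 0.2 kcal/mol, lies within the 0.6 kcal/mol that covers eight cases of ten; the pair's order holds: the 4-methoxyphenyl member has the lower barrier at B3LYP-D3(BJ)/def2-SVP and at ωB97M-V/def2-TZVP.

How often such an estimate holds was counted on some computed cases of the class; for further cases it may hold less often.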